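`N#C[C:2]1=[CH:9]C[CH:7]=[CH:5]1.O=[N+]([O-])[C:1]#[C:6]C(F)(F)F`

What happens to this ring-forming reaction when the methyl group on C2 is swapped for a cyano group?

Begin with the ring of six reacting atoms, C9, C2, C5, C7, C1 and C6, and read it off the cyano member as drawn: `N#C[C:2]1=[CH:9]C[CH:7]=[CH:5]1.O=[N+]([O-])[C:1]#[C:6]C(F)(F)F>>N#C[C:2]1=[CH:5][C@@H:7]2C[C@H:9]1[C:6](C(F)(F)F)=[C:1]2[N+](=O)[O-]`. The methyl member is the same reaction with a methyl group on C2: `C[C:2]1=[CH:9]C[CH:7]=[CH:5]1.O=[N+]([O-])[C:1]#[C:6]C(F)(F)F>>C[C:2]1=[CH:5][C@@H:7]2C[C@H:9]1[C:6](C(F)(F)F)=[C:1]2[N+](=O)[O-]`.

In the diene `N#C[C:2]1=[CH:9]C[CH:7]=[CH:5]1`, C9 and C2 share one double bond, C5 and C7 share the other, and a methylene carbon joins C9 to C7. The alkyne `O=[N+]([O-])[C:1]#[C:6]C(F)(F)F` brings the triple bond C6-C1, with a trifluoromethyl group on C6 and a nitro group on C1. Two bonds form, C9-C6 and C7-C1. C9-C2 and C5-C7 drop to single bonds, C2-C5 rises to a double bond, and C6-C1 ends as a double bond.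

The changed group sits on C2, an atom that gains neither new bond. C2 stands next to C9, one end of C9-C6, and two atoms along from C7, through C5. That leaves these questions. How high is the barrier in each member? How far has each new bond come at the transition state, and how evenly? Where does each reaction end?

Take the barrier. For the energies, unless something else is named, an energy here is an electronic energy at ωB97M-V/def2-TZVP on geometries from B3LYP-D3(BJ)/def2-SVP in the gas phase and a barrier is counted from the separated molecules. The calculation finds that from the methyl member to the cyano member the barrier in electronic energy above the separated molecules at ωB97M-V/def2-TZVP//B3LYP-D3(BJ)/def2-SVP in the gas phase goes up by 4.7 kcal/mol, from 1.8 kcal/mol to 6.5 kcal/mol.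

Now each transition state. The bond to ask about is C9-C6, beside the changed group, and then C7-C1. By bond order is meant the Wiberg bond order in the IAO basis, at B3LYP-D3(BJ)/def2-SVP. For these two bonds and their mean, the two members are about the same in the mean share of their change in bond order that the two forming bonds have made, the share of its change in bond order that C9-C6 has made and the share of its change in bond order that C7-C1 has made, all at the transition state. As for the position along the path, the transition state is early in both members. What differs is how evenly the two bonds change: the synchronicity at the transition state of the cyano member, 0.82, is larger than that at the transition state of the methyl member, 0.73.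

At the end of the step, the reaction energy in electronic energy between the separate, relaxed molecules of the two sides at ωB97M-V/def2-TZVP//B3LYP-D3(BJ)/def2-SVP in the gas phase for the methyl member, -60.7 kcal/mol, is lower than that for the cyano member, -56.9 kcal/mol.

Beside the pair of barriers above stands a second pair, where the barrier in electronic energy above the separated molecules at B3LYP-D3(BJ)/def2-SVP in the gas phase for the methyl member, -3.9 kcal/mol, is lower than that for the cyano member, 1.0 kcal/mol.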